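The bond to be made in `CC(=O)OC[C:9]([C-:1](C(F)(F)F)[N+:4](C)=[CH2:3])=[O:7]>>CC(=O)OC[C:9]1=[C:1](C(F)(F)F)[N:4](C)[CH2:3][O:7]1` is C3-O7, and no bond has to be broken outright. As drawn, from left to right, this step is a ring closure of an acyl azomethine ylide to a 4-oxazoline. The reactant is an open-chain molecule with two formal charges on adjacent atoms. N4 carries the positive charge; it bears a methyl group and is joined by a double bond to the methylene carbon C3. C1, bonded to N4, carries the negative charge and bears a trifluoromethyl group. Its remaining partner is C9, a ketone carbon doubly bonded to O7. The other substituent on C9 is a methylene group linking it to the oxygen of an acetate ester. C3 and O7 are the two ends of the five-atom chain C3, N4, C1, C9, O7, so the new bond closes a five-membered ring. The product is neutral, with no formal charge on N4 or C1. C9-O7 drops to a single bond, which leaves O7 as the ring oxygen between C9 and C3. N4-C3 drops to a single bond as well, and C3 becomes a ring methylene between N4 and O7. C1-C9 rises to a double bond, with N4 on its C1 end and O7 on its C9 end. By reaction energy is meant the difference between the reactant and the product, each at its lowest located minimum; the comparison is of electronic energies in the gas phase; one set of geometries, optimised at B3LYP-D3(BJ)/def2-SVP, serves both levels. For this step the calculation gives a reaction energy of -14.2 kcal/mol at M06-2X/def2-TZVP and of -15.6 kcal/mol at ωB97M-V/def2-TZVP; that is a shift of -1.4 kcal/mol. Among the 55 steps counted for this class, the median shift is -1.2 kcal/mol, with eight of ten between -1.5 kcal/mol and -0.7 kcal/mol; among those counted, this step lies inside that span. As to a further step of the class, take 1.2 kcal/mol off its reaction energy at M06-2X/def2-TZVP to estimate the one at ωB97M-V/def2-TZVP, usually to within 0.5 kcal/mol, that span's farthest reach from its median; it is the shift's spread that the margin measures: how near either level comes to the true value is another matter. Applied to this step, the rule turns -14.2 kcal/mol into -15.4 kcal/mol (less 1.2 kcal/mol); the calculation at ωB97M-V/def2-TZVP has -15.6 kcal/mol, a gap of 0.2 kcal/mol, inside the margin; without the median shift the two values lie 1.4 kcal/mol apart.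

How often such an estimate holds was counted on some computed cases of the class; for further cases it may hold less often.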